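Question: for the addition of a nitrile imine to a thio-substituted alkyne, what would a forecaster who has only the structures say about the barrier, the lengths of the two new bonds and the position of the transition state, and what does the calculation return for each item?

The forecaster could see the drawn structures, the bonds that change, the level of theory and the medium. It could see nothing computed: no energy, no geometry, no bond order. The whole step is `C[N-:7][N+:2]#[C:3]C(F)(F)F.CS[C:4]#[C:5]C>>CS[c:4]1[n:7](C)[n:2][c:3](C(F)(F)F)[c:5]1C`. As for the names, partner A is `C[N-:7][N+:2]#[C:3]C(F)(F)F`, which bears N2, C3 and N7, and partner B is `C[C:5]#[C:4]SC`, which bears C4 and C5. In partner A, C3 carries the trifluoromethyl group and N7 carries a methyl group and the formal negative charge, while N2 between them carries the formal positive charge. In partner B, C4 carries the methylthio group and C5 carries a methyl group. The bonds C3-C5 and N7-C4 form. No bond is marked as breaking. The product `CS[c:4]1[c:5](C)[c:3](C(F)(F)F)[n:2][n:7]1C` contains a ring of five atoms made up of C3, N2, N7, C4 and C5.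

The forecaster reasoned that two sigma bonds are made while none is given up, so that the step should release a great deal of energy. From this it expected a transition state that comes early on the path, with both new bonds still long. The forecaster thought that the trifluoromethyl group would draw density away from C3 and make that carbon the electrophilic end of partner A. It reasoned that the sulfur lone pair would push density through the triple bond onto C5. The contact of C3 with C5 was therefore expected to be the stronger one, so the C3-C5 distance should be the shorter of the two at the saddle point and the N7-C4 distance should be noticeably longer. For the barrier, the forecaster argued that partner A would need little bending to reach the saddle geometry, and that the electronic match of C3 with C5 should reduce the cost further. It expected a low activation energy from the separated molecules.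

Now the calculation, starting with geometry. At the saddle point the reacting atoms form a ring of five atoms. The optimised structure has a C3-C5 distance of 2.32 Å at the transition state. The forecast of 2.20 Å for C3-C5 was 0.12 Å too short, which counts as a hit. At the end of the path this contact has become a C3-C5 distance of 1.42 Å at the product end of the path. The second contact appears in the same saddle-point structure as an N7-C4 distance of 2.54 Å at the transition state. On this length, the forecast of 2.50 Å for N7-C4 was 0.04 Å too short, which counts as a hit. In the finished ring it stands as an N7-C4 distance of 1.38 Å at the product end of the path.

How far have the bonds come at the saddle point? A convention is needed here: the bond orders are of Wiberg's kind, in the IAO basis and the charges are IAO charges, at B3LYP-D3(BJ)/def2-SVP. By this count, C3-C5 stands at 17% of its change in bond order at the transition state, and N7-C4 stands at 13% of its change in bond order. For the pair, on average the two forming bonds stand at 15% of their change in bond order. Regarding the place of the saddle point on the path, the blind forecast that the transition state would be early holds: the saddle point is early.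

The energy is the remaining item, and it too needs its convention: unless something else is named, an energy here is an electronic energy at ωB97M-V/def2-TZVP on geometries from B3LYP-D3(BJ)/def2-SVP in the gas phase, and a barrier is counted from the separated molecules. The whole step comes out with a reaction energy of -116.7 kcal/mol in electronic energy between the separate, relaxed molecules of the two sides at ωB97M-V/def2-TZVP//B3LYP-D3(BJ)/def2-SVP in the gas phase. The climb to the saddle point is found as a 9.8 kcal/mol barrier in electronic energy above the separated molecules at ωB97M-V/def2-TZVP//B3LYP-D3(BJ)/def2-SVP in the gas phase. The blind forecast of 12.0 kcal/mol for the barrier in electronic energy above the separated molecules at ωB97M-V/def2-TZVP//B3LYP-D3(BJ)/def2-SVP in the gas phase was 2.2 kcal/mol too high.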